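`O=[C:4]1[O:2][C@H:5]2[CH:1]=[CH:9][C@:8]1(F)[C:11](c1ccco1)=[CH:10]2`

Note to self, reading the drawing before anything else. C8 carries the fluorine and is bonded to the carbonyl carbon C4, to C9 and to C11. C11, right next to it, carries the furyl group. C5 carries one hydrogen and the ring oxygen O2, and its other neighbours are C1 and C10. C4 and O2 are joined to each other, so the ester group spans the six-carbon ring from C8 to C5. Inside that ring, C9-C1 and C11-C10 are drawn double.

The step as drawn: `O=[C:4]1[O:2][C@H:5]2[CH:1]=[CH:9][C@:8]1(F)[C:11](c1ccco1)=[CH:10]2>>O=[C:4]=[O:2].F[c:8]1[cH:9][cH:1][cH:5][cH:10][c:11]1-c1ccco1`

The step drawn here, read from left to right, is a retro-Diels-Alder loss of carbon dioxide from the bicyclic adduct of a 2-pyrone and an alkyne.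

Two bonds break, C8-C4 and C5-O2. C4 and O2 leave as carbon dioxide, and the six ring carbons end up as a benzene ring with the fluorine and the furyl group on neighbouring carbons.

From the structures one would expect the carbon-oxygen bond to go ahead of the carbon-carbon bond. The forecaster reasoned that C5-O2 was the weaker and more polar of the two. It pictured negative charge gathering on the ester oxygen and positive charge at C5 spreading into the allylic system. The forecaster argued that the fluorine on C8 would make C8-C4 less eager to leave. It expected both bonds to stretch through a single transition state with no intermediate, so the path should run in one stage. The forecaster also reasoned that the new benzene ring and the carbon dioxide should make the step strongly exothermic. A drive like that should bring the transition state early. It expected the step to need a thermal push all the same.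

On the energy scale used in these notes, barriers are counted from the minimum at the reactant end of the path; unless something else is named they are given in electronic energy, in the gas phase, at B3LYP-D3(BJ)/def2-SVP. Bond orders are Wiberg bond orders in the IAO basis.

Now along the path, watching C8-C4 and C5-O2: 26% into the stretch of the path in which the bonds change, the electronic energy at B3LYP-D3(BJ)/def2-SVP in the gas phase stands at 11.3 kcal/mol above the minimum at the reactant end of the path; C8-C4 is 1.68 Å long (bond order 0.72), C5-O2 is 1.84 Å long (0.56).

Where does the transition state lie? The transition state lies at 34% of the stretch of the path in which the bonds change.

How high is it? The calculation gives a barrier of 17.3 kcal/mol in electronic energy above the minimum at the reactant end of the path at ωB97M-V/def2-TZVP//B3LYP-D3(BJ)/def2-SVP in the gas phase. The path's own profile has a barrier of 12.1 kcal/mol in electronic energy above the minimum at the reactant end of the path at B3LYP-D3(BJ)/def2-SVP in the gas phase. The blind forecast of 29.0 kcal/mol for the barrier in electronic energy above the minimum at the reactant end of the path at B3LYP-D3(BJ)/def2-SVP in the gas phase lies 16.9 kcal/mol over the calculated value.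

Do the two bonds change together or one after the other? C5-O2 is half changed at 34% of the stretch of the path in which the bonds change, and C8-C4 is half changed at 52% of that stretch. Concerning the sequence, the blind forecast that C5-O2 would change before C8-C4 along the path holds: along the path C8-C4 lags behind C5-O2. As for the position of the saddle point, the blind forecast that the transition state would be early holds: the two breaking bonds have made 37% of their change in bond order at the transition state, on average: by that measure (under 40% early, over 60% late) it is early; where it lies on the way, in per cent of the stretch, is another measure. The blind forecast that the path would run in one stage holds: the path runs in one stage.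

Then C8-C4 and C5-O2 again: 96% into the stretch of the path in which the bonds change, the electronic energy at B3LYP-D3(BJ)/def2-SVP in the gas phase stands at 26.1 kcal/mol below the minimum at the reactant end of the path; C8-C4 is 2.34 Å long (bond order 0.08), C5-O2 is 2.36 Å long (0.02).

At 96% of that stretch the path is not yet at its end: the energy there lies 29.0 kcal/mol above the minimum at the product end of the path.

The step has a reaction energy in electronic energy between the minima at the two ends of the path at B3LYP-D3(BJ)/def2-SVP in the gas phase that comes to -55.1 kcal/mol.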